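Let us put the two molecules on the board and read them as drawn. The larger partner is `C/[C:9](O)=[C:8](\C)[C:7](N)=[O:2]`, and the small one is `[H][H]`. C9 carries a methyl group and a hydroxyl group and is doubly bonded to C8. C8 carries a methyl group of its own and is joined to C7. C7 is the carbon of the amide group, with an amino group on it and a double bond to O2. We have a chain of four atoms, O2, C7, C8, C9, with a double bond at each end of it and a single bond in the middle.

The product is `C[CH:9](O)/[C:8](C)=[C:7](/N)[OH:2]`. Reading it against the starting pair, Ha ends up on C9 and Hb ends up on O2. In bonds: C9-Ha forms, O2-Hb forms, Hb-Ha breaks. Inside the chain the drawing shifts as well: C7-O2 drops to a single bond, C7-C8 rises to a double bond, and C9-C8 drops to a single bond. Count the reacting atoms around, O2, C7, C8, C9, Ha, Hb, and we see that they make a ring of six atoms at the transition state.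

What do we want to know? Where on the path does the transition state lie? How high is it? Do the three bonds to hydrogen change as one, or in some sequence?

Two conventions before any value goes on the board. For the energies, the level is B3LYP-D3(BJ)/def2-SVP in the gas phase and the energies are given in electronic energy, unless something else is named; a barrier is counted from the complex of the two partners. For the bonds, the bond orders are of Wiberg's kind, in the IAO basis and the charges are IAO charges.

Now we walk the path from the reactant end, and we keep our eyes on the two hydrogens and on the atoms they are heading for. In the calculation, at 3% of the stretch of the path in which the bonds change the electronic energy at B3LYP-D3(BJ)/def2-SVP in the gas phase is 14.4 kcal/mol above the complex of the two partners, with C9-Ha at 2.33 Å (bond order 0.01), O2-Hb at 1.79 Å (0.07), Hb-Ha at 0.79 Å (0.90).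

Next we look for the top. By the computed path, the transition state lies at 65% of the stretch of the path in which the bonds change. As for its character, judged by how far the bond changes have come, the transition state is central. On our question of sequence we have two statements at the saddle point: Hb-Ha is further along than C9-Ha at the transition state, and at the transition state, Hb-Ha and O2-Hb are about equally far along. For the overall form, the path has a single stage.

Beyond the top we look again at the same three distances, now near the product end, where at 94% of the stretch of the path in which the bonds change the electronic energy at B3LYP-D3(BJ)/def2-SVP in the gas phase is 18.8 kcal/mol above the complex of the two partners, with C9-Ha at 1.36 Å (bond order 0.75), O2-Hb at 1.00 Å (0.75), Hb-Ha at 1.36 Å (0.09).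

That leaves the height. The climb along this path comes out as a 35.2 kcal/mol barrier in electronic energy above the complex of the two partners at B3LYP-D3(BJ)/def2-SVP in the gas phase. On the same geometries, the second level gives a 39.0 kcal/mol barrier in electronic energy above the complex of the two partners at ωB97M-V/def2-TZVP//B3LYP-D3(BJ)/def2-SVP in the gas phase.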